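`c1ccc(C[C@H:3]2[CH:5]=[CH:7][CH2:2]2)cc1`

The reaction as drawn carries a single substituent, a benzyl group on C3: `c1ccc(C[C@H:3]2[CH:5]=[CH:7][CH2:2]2)cc1>>c1ccc(C/[CH:3]=[CH:5]/[CH:7]=[CH2:2])cc1`. As drawn, from left to right, this step is an electrocyclic ring opening of a cyclobutene.

In the reactant, four carbon atoms make up the ring, joined in the sequence C3, C5, C7, C2 and back to C3. C3 bears one hydrogen and the methylene group of the benzyl substituent, and it is the one stereocentre of the molecule, drawn with a defined configuration. C5 and C7 each bear one hydrogen and share the double bond of the ring. C2 is a methylene group bonded to C7 and to C3, and it carries hydrogen alone. The phenyl ring is separated from C3 by the benzylic methylene group; it holds no labelled atom, and its bonds stay as they are across the reaction, as does the bond that joins the benzylic methylene group to C3.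

The changes in bonding are confined to the four labelled carbons. The C3-C2 single bond breaks, and this opens the ring. C3-C5 rises to a double bond. C7-C2 rises to a double bond. C5-C7 drops to a single bond. Each of the four carbons keeps the hydrogens it bears in the reactant as drawn.

The product, `[CH2:2]=[CH:7]/[CH:5]=[CH:3]/Cc1ccccc1`, is an open-chain diene: C3 now bears the benzyl group and one hydrogen on a double bond drawn E, the stereocentre is gone, and C2 is a terminal methylene group.

In this class one molecule passes through the saddle point; level, geometries and harmonic frequencies: B3LYP-D3(BJ)/def2-SVP, gas phase; both barriers count from the reactant at its lowest located minimum. Added here is the change in zero-point energy, the energy that a molecule's vibrations keep even at absolute zero. A correction of -2.0 kcal/mol leads from 33.4 kcal/mol in electronic energy to 31.4 kcal/mol with zero-point energy. Four in five of 208 counted reactions of the class show a correction from -2.1 kcal/mol to -1.6 kcal/mol, median -1.8 kcal/mol. What to try on a further reaction of the class: take off 1.8 kcal/mol, allow a margin of 0.3 kcal/mol; at least four cases in five stayed inside that. Here: 33.4 kcal/mol less 1.8 kcal/mol leaves 31.6 kcal/mol, against 31.4 kcal/mol computed: 0.2 kcal/mol apart, inside the margin.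

How often such an estimate holds was counted on some computed cases of the class; for further cases it may hold less often.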